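The forecaster thought at once of a small nitrogen ring that would open. I put the structures next to that thought before going on. The reactant is `C[C:1]1=[CH:8][NH:3][CH:9]1N`. Its ring has four atoms: C1, C8, N3 and C9. C1 carries a methyl group, C9 carries an amino group, and N3 carries a hydrogen. The product is `[H]/[N:3]=[CH:8]/[C:1](C)=[CH:9]/N`, an open chain.

I commit to the bond list. C9-N3 breaks. C1-C9 rises to a double bond. C1-C8 drops to a single bond. C8-N3 rises to a double bond. That is every change I can read from the drawings.

Now the forecast, kept short. The forecaster reasoned that a carbon-nitrogen bond should be weaker than a carbon-carbon bond. It reasoned that the lone pair on the ring nitrogen would help the growing imine. The forecaster argued that the amino group on the breaking carbon would feed electron density into that terminus, and that this should bring the barrier down. The methyl group was expected to count for little. On the geometry, the forecaster thought that the breaking bond would have to stretch a good deal, so that the pi system could reorganise. The forecaster judged that the product should be the more stable side. Its committed guess for the look of the transition state was central.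

The RGD1 data set reports no path followed from this saddle point at a DFT level; it assigned the saddle point to this reaction with a trained classifier. The saddle point and the energies are the set's: electronic energies at B3LYP-D3/TZVP in the gas phase, each side as the set optimised it. Ours, at B3LYP-D3(BJ)/def2-SVP on the set's geometries, are the bond orders (Wiberg, IAO basis) and the IAO charges. The direction told here is the opposite of the one that the set lists, and the barrier at the set's level is counted from the set's own energies of the saddle point and of the side told here as the reactant.

I take the breaking bond as my opening question. How long is it at the saddle point? The optimised structure has a C9-N3 distance of 2.01 Å at the transition state. On that length, the forecast of 2.08 Å for C9-N3 is 0.07 Å longer than the calculated value and counts as a hit.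

Next I ask what is left of the bond in electronic terms. The analysis assigns a C9-N3 bond order of 0.51. Around the ring of four reacting atoms I find a C1-C9 bond order of 1.12, a C1-C8 bond order of 1.55 and a C8-N3 bond order of 1.37. As a share of the whole change, C9-N3 stands at 52% of its change in bond order. Where the saddle point stands between the two sides is the next question: the blind forecast that the transition state would be central holds: this is a central transition state.

Now the energies, one at a time. For the step as a whole the calculation finds a reaction energy of -26.3 kcal/mol. The way back to the ring has a reverse barrier above the product that comes to 38.6 kcal/mol. The ring opening itself has a barrier above the reactant that comes to 12.3 kcal/mol. The blind forecast of 23.0 kcal/mol for the barrier lies 10.7 kcal/mol over the calculated value.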